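How high is the barrier of this step, and what do I allow for on a next step of its kind?

Let us begin with the drawing and the groups at its reacting atoms: `C/[N:2]=[CH:9]/[CH:7]=[C:8](/c1ccco1)[CH3:3]>>C[NH:2]/[CH:9]=[CH:7]\[C:8](c1ccco1)=[CH2:3]`. N2 carries a methyl group and is double-bonded to C9. C9 and C7 each carry one hydrogen, and C7 is double-bonded to C8. C8 bears a furan ring, attached through the ring carbon next to oxygen, and also the methyl carbon C3, which holds H3.

As drawn, from left to right, this step is a [1,5] sigmatropic shift of hydrogen from a methyl group, cis to the imine carbon and facing the lone pair of nitrogen, to the nitrogen of a 1-azadiene, giving a dienamine.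

Now take the bonds one at a time. H3-C3 breaks and H3-N2 forms, and N2 now bears the former H3 beside its methyl group. C3-C8 rises to a double bond, which leaves C3 as a methylene end on C8. Along the chain between them, C9-N2 drops to a single bond, C7-C9 rises to a double bond, and C8-C7 drops to a single bond.

The geometries come from B3LYP-D3(BJ)/def2-SVP; the barriers, electronic energies in the gas phase, count from the reactant at its lowest located minimum. At B3LYP/def2-SVP this step's barrier is 27.2 kcal/mol, at B3LYP-D3(BJ)/def2-SVP 26.2 kcal/mol: a move by -1.0 kcal/mol. The median move among 193 steps of its class computed alike is -0.7 kcal/mol; eight of ten of those steps lie between -1.4 kcal/mol and -0.4 kcal/mol: this step lies inside that span. On a next step computed alike the B3LYP/def2-SVP barrier and the class's median together estimate the barrier that B3LYP-D3(BJ)/def2-SVP would give, allowance 0.7 kcal/mol: of the steps counted, eight of ten or more bear that out. If nothing is added, this step's barrier at B3LYP/def2-SVP is 1.0 kcal/mol off the one at B3LYP-D3(BJ)/def2-SVP; the class's median added gives a sum of 26.5 kcal/mol, 0.3 kcal/mol away: within the allowance. None of the 193 steps counted is this step.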